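`c1coc([C@@:9]23[CH:2]=[CH:1][C@@H:7]([CH:11]=[CH:3]2)[CH2:8][CH2:4]3)c1`

Both reactants share one bicyclic frame and differ in a single group: the bridgehead C9 carries a 2-furyl ring in `c1coc([C@:9]23[CH:3]=[CH:11][C@H:7]([CH:1]=[CH:2]2)[CH2:8][CH2:4]3)c1` and a 4-cyanophenyl ring in `N#Cc1ccc([C@:9]23[CH:3]=[CH:11][C@H:7]([CH:1]=[CH:2]2)[CH2:8][CH2:4]3)cc1`. This group sits directly on a reacting atom. C9 is bonded to C2, C3 and C4, and C9-C4 breaks in the reaction. C7, the other bridgehead, is bonded to C1, C11 and C8, and C7-C8 breaks in the same step. C8 and C4 leave as ethylene, and the six remaining ring carbons become a benzene ring that still bears the group on C9.

The forecaster reasoned that the electron-rich 2-furyl group should stabilise any positive or radical character on C9 somewhat better than the 4-cyanophenyl group, whose cyano group would pull density away from that carbon. The forecaster expected the same benzene ring to form in both members. It also expected opposing electronic effects to act through a weak conjugative link at the bridgehead. The two barriers should therefore lie very close, with the 2-furyl member marginally lower.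

Energies are given in electronic energy at ωB97M-V/def2-TZVP//B3LYP-D3(BJ)/def2-SVP in the gas phase, unless something else is named, and a barrier is counted from the reactant at its lowest located minimum. The blind forecast that the two barriers would come out about the same does not hold: the barrier in electronic energy above the reactant at its lowest located minimum at ωB97M-V/def2-TZVP//B3LYP-D3(BJ)/def2-SVP in the gas phase for the 2-furyl member, 32.6 kcal/mol, is lower than that for the 4-cyanophenyl member, 34.0 kcal/mol. As for the size of the difference, the blind forecast of 0.6 kcal/mol for the gap between the two barriers in electronic energy above the reactant at its lowest located minimum at ωB97M-V/def2-TZVP//B3LYP-D3(BJ)/def2-SVP in the gas phase came out 0.8 kcal/mol too small. From one member to the other, the barrier in electronic energy above the reactant at its lowest located minimum at ωB97M-V/def2-TZVP//B3LYP-D3(BJ)/def2-SVP in the gas phase of the 4-cyanophenyl member lies 1.4 kcal/mol above that of the 2-furyl member.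

The two bonds to measure at each saddle point are C9-C4, at the substituted bridgehead, and C7-C8, at the unsubstituted one. In the optimised structure, C7-C8 at the transition state of the 2-furyl member, 2.01 Å, is shorter than C9-C4, 2.16 Å. Turning to the 4-cyanophenyl member, C9-C4 at the transition state of the 4-cyanophenyl member, 2.17 Å, is longer than C7-C8, 2.01 Å. How far these bonds have changed is the next question, and bond orders are Wiberg bond orders in the IAO basis, at B3LYP-D3(BJ)/def2-SVP. Across the pair, the two members are about the same in the C9-C4 distance, the C7-C8 distance, the mean share of their change in bond order that the two breaking bonds have made and the synchronicity, all at the transition state. On the position along the path, the transition state is central in both members.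

The step ends in ethylene and the substituted benzene, `c1ccc(-c2ccco2)cc1` for the 2-furyl member and `N#Cc1ccc(-c2ccccc2)cc1` for the 4-cyanophenyl member. For these separated products, the reaction energy in electronic energy between the separate, relaxed molecules of the two sides at ωB97M-V/def2-TZVP//B3LYP-D3(BJ)/def2-SVP in the gas phase for the 2-furyl member, -2.1 kcal/mol, and that for the 4-cyanophenyl member, -1.7 kcal/mol, are about the same.

The pair can be read once more on the energies from the geometry optimisations. The barrier in electronic energy above the reactant at its lowest located minimum at B3LYP-D3(BJ)/def2-SVP in the gas phase for the 4-cyanophenyl member, 26.4 kcal/mol, is higher than that for the 2-furyl member, 24.7 kcal/mol.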